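The step runs `COc1ccccc1[Si:1](C)(C)[CH2:9][C:7]#[N:2]>>COc1ccccc1[Si:1](C)(C)[N:2]=[C:7]=[CH2:9]`. On the left, Si1 carries two methyl groups and a methoxyphenyl ring with the methoxy group ortho to silicon, and its remaining bond goes to the methylene carbon C9. C9 is bonded to C7, the carbon of the cyano group, whose nitrogen N2 has no other neighbour. On the right, the silicon keeps those three groups and sits on N2, and C7 stands between N2 and the methylene carbon C9.

As drawn, from left to right, this step is a 1,3 shift of silicon from carbon to nitrogen in alpha-silyl nitriles.

Read from the drawing, Si1-N2 forms and Si1-C9 breaks. C9-C7 rises to a double bond. C7-N2 is drawn triple on the left and double on the right.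

The saddle point between these two structures and the minima on both sides were optimised at B3LYP-D3(BJ)/def2-SVP, and every other level here is a single point on those structures. How high does the saddle point stand above the reactant at each level? What energy separates reactant and product at each level? And how far does each barrier lie from the one at the level of the geometry?

Unless the sentence names something else, read every energy as electronic energy at B3LYP-D3(BJ)/def2-SVP in the gas phase and every barrier as measured from the reactant at its lowest located minimum. The optimised structures carry a 57.6 kcal/mol barrier above the reactant at its lowest located minimum, in electronic energy at B3LYP-D3(BJ)/def2-SVP in the gas phase. The first single point keeps the functional of the optimisation and changes the basis set, and here the step has a 56.4 kcal/mol barrier above the reactant at its lowest located minimum, in electronic energy at B3LYP-D3(BJ)/6-31G(d)//B3LYP-D3(BJ)/def2-SVP in the gas phase. Two other functionals share a second basis set. One of them yields a 54.1 kcal/mol barrier above the reactant at its lowest located minimum, in electronic energy at M06-2X/def2-TZVP//B3LYP-D3(BJ)/def2-SVP in the gas phase. The other yields a 53.3 kcal/mol barrier above the reactant at its lowest located minimum, in electronic energy at PBE0-D3(BJ)/def2-TZVP//B3LYP-D3(BJ)/def2-SVP in the gas phase.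

What separates the two minima? The level of the optimisation has a reaction energy of 8.3 kcal/mol between the reactant and the product, each at its lowest located minimum, in electronic energy at B3LYP-D3(BJ)/def2-SVP in the gas phase. With the other basis set the calculation has a reaction energy of 10.2 kcal/mol between the reactant and the product, each at its lowest located minimum, in electronic energy at B3LYP-D3(BJ)/6-31G(d)//B3LYP-D3(BJ)/def2-SVP in the gas phase. The next single point yields a reaction energy of 8.3 kcal/mol between the reactant and the product, each at its lowest located minimum, in electronic energy at M06-2X/def2-TZVP//B3LYP-D3(BJ)/def2-SVP in the gas phase. The last one yields a reaction energy of 7.5 kcal/mol between the reactant and the product, each at its lowest located minimum, in electronic energy at PBE0-D3(BJ)/def2-TZVP//B3LYP-D3(BJ)/def2-SVP in the gas phase.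

How far, then, does each barrier lie from the one at the level of the geometry? The levels come in the same order as before, beginning with the one that keeps the functional. With B3LYP-D3(BJ)/def2-SVP as the reference, B3LYP-D3(BJ)/6-31G(d)//B3LYP-D3(BJ)/def2-SVP gives a barrier, counted from the reactant at its lowest located minimum, that is 1.2 kcal/mol lower, in electronic energy in the gas phase. The two remaining shifts belong to the other functionals. With B3LYP-D3(BJ)/def2-SVP as the reference, M06-2X/def2-TZVP//B3LYP-D3(BJ)/def2-SVP gives a barrier, counted from the reactant at its lowest located minimum, that is 3.5 kcal/mol lower, in electronic energy in the gas phase. With B3LYP-D3(BJ)/def2-SVP as the reference, PBE0-D3(BJ)/def2-TZVP//B3LYP-D3(BJ)/def2-SVP gives a barrier, counted from the reactant at its lowest located minimum, that is 4.3 kcal/mol lower, in electronic energy in the gas phase.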